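On seeing `C1CC1[C:5]#[N+:3][O-:9].CN(C)[C:6]#[C:4]C>>CN(C)[c:6]1[o:9][n:3][c:5](C2CC2)[c:4]1C`, attention goes at once to the dimethylamino group. That group stands on C6, one end of a carbon-carbon triple bond, and the other end, C4, carries a methyl group. In the other molecule a cyclopropyl group stands on C5, which is joined by a triple bond to N3, and N3 bears O9, with a formal positive charge on N3 and a formal negative charge on O9. The step drawn here, read from left to right, is a 1,3-dipolar cycloaddition of a nitrile oxide to an alkyne. Partner A is `[O-:9][N+:3]#[C:5]C1CC1`, which bears N3, C5 and O9, and partner B is `C[C:4]#[C:6]N(C)C`, which bears C4 and C6. Two bonds form, C5-C4 and O9-C6, and the product carries a new ring of five atoms: O9, N3, C5, C4 and C6.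

The forecaster reasoned that the amino group would push electron density onto C4. It reasoned that C4 should then be a strongly nucleophilic carbon and that C6 should carry partial positive charge. The forecaster thought of C5 as the electrophilic end of the dipole and of O9 as its electron-rich end. The forecaster expected the filled orbital of partner B to donate from C4 into the empty orbital of partner A at C5. The forecaster judged that this one pair of atoms would dominate the overlap. At the saddle point the C5-C4 contact should therefore have moved in, and the oxygen should still stand well away from C6. The forecaster pictured the second bond closing past the saddle. The forecaster argued that so well matched a pairing should keep the barrier from the complex of the two partners down. The forecaster concluded that the saddle point should come early on the way to the product because both forming bonds would still be long.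

How does the path run in the calculation? The path runs in one stage, through a saddle point with a single imaginary frequency of 358i cm-1. C5-C4 makes up 83% of the stretching of the two forming bonds in the imaginary mode, and O9-C6 makes up 17% of the stretching of the two forming bonds in the imaginary mode.

What are the distances at that saddle point? The optimised structure has C5-C4 at 2.16 Å at the transition state; the forecast of 2.15 Å for C5-C4 turned out 0.01 Å too short, which counts as a hit. The oxygen end of the dipole comes in with O9-C6 at 2.89 Å. The forecast of 2.85 Å for O9-C6 turned out 0.04 Å too short, which counts as a hit. For comparison, the calculation closes the ring with C5-C4 at 1.43 Å at the product end of the path and O9-C6 at 1.35 Å.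

How far have the bonds come by the saddle point? By bond order is meant the Wiberg bond order in the IAO basis, by charge the IAO charge, at B3LYP-D3(BJ)/def2-SVP. The two new contacts carry a bond order of 0.30 for C5-C4 at the transition state and a bond order of 0.09 for O9-C6. And what of the bonds already present in the two partners? Those three carry a bond order of 1.35 for N3-O9, a bond order of 2.10 for C5-N3 and a bond order of 2.37 for C4-C6. C5-C4 has made 24% of its change in bond order, and O9-C6 has made 8% of its change in bond order. On average the two forming bonds stand at 16% of their change in bond order. The blind forecast that the transition state would be early holds: the saddle point is early.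

Where do the orbitals of the two reactants stand? On one side the calculation places the HOMO of partner A at -6.5 eV at B3LYP-D3(BJ)/def2-SVP and the LUMO of partner A at 0.4 eV at B3LYP-D3(BJ)/def2-SVP. On the other side stand the HOMO of partner B at -5.2 eV at B3LYP-D3(BJ)/def2-SVP and the LUMO of partner B at 1.5 eV at B3LYP-D3(BJ)/def2-SVP. The gap from the HOMO of partner B to the LUMO of partner A at B3LYP-D3(BJ)/def2-SVP, 5.6 eV, is smaller than the gap from the HOMO of partner A to the LUMO of partner B at B3LYP-D3(BJ)/def2-SVP, 8.0 eV. Does charge pass between the two at the saddle point? Partner B has given up 0.17 e of charge at the transition state, and partner A has taken up 0.17 e of charge at the transition state.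

What remains is the energy of the step. Here the level is ωB97M-V/def2-TZVP//B3LYP-D3(BJ)/def2-SVP in the gas phase, energies are told in electronic energy and a barrier is measured from the complex of the two partners, save where something else is named. From one end of the path to the other the calculation arrives at a reaction energy that comes to -82.6 kcal/mol in electronic energy between the minima at the two ends of the path at ωB97M-V/def2-TZVP//B3LYP-D3(BJ)/def2-SVP in the gas phase. Does a continuum medium move the barrier? At B3LYP-D3(BJ)/def2-SVP, in electronic energy, the SMD (solvation model based on density) continuum model of acetonitrile in place of the gas phase moves the barrier, counted from the complex of the two partners, by 0.7 kcal/mol: the two values count as about the same. At B3LYP-D3(BJ)/def2-SVP, in electronic energy, the SMD (solvation model based on density) continuum model of toluene in place of the gas phase moves the barrier, counted from the complex of the two partners, by 0.8 kcal/mol: the two values count as about the same.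

How high, then, is the climb from the complex in the gas phase? On the geometries optimised at B3LYP-D3(BJ)/def2-SVP, the saddle point's and those of the minima on both sides, the barrier in electronic energy above the complex of the two partners in the gas phase comes to 13.9 kcal/mol at B3LYP-D3(BJ)/def2-SVP, 13.3 kcal/mol at B3LYP/6-31G(d), 19.0 kcal/mol at M06-2X/def2-TZVP, 17.0 kcal/mol at ωB97X-D/6-311+G(d,p) and 17.4 kcal/mol at ωB97M-V/def2-TZVP. The blind forecast of 7.0 kcal/mol for the barrier in electronic energy above the complex of the two partners at ωB97M-V/def2-TZVP//B3LYP-D3(BJ)/def2-SVP in the gas phase turned out 10.4 kcal/mol too low.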